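`C[C:1](N)=[O:4].C[C:7](=O)[O:5]O`

Two molecules meet in this step, and the groups at the reacting atoms can be read off the drawing: in acetamide the carbonyl carbon C1 carries a methyl group and an amino group beside its double bond to O4, and in peracetic acid the carbonyl carbon C7 carries a methyl group and a doubly bonded oxygen beside its single bond to the peroxide oxygen O5: `C[C:1](N)=[O:4].C[C:7](=O)[O:5]O>>C[C:7](=O)[O:4][C@:1](C)(N)[O:5]O`. In this step two carbon-oxygen bonds form, a carbon-oxygen bond breaks and a carbon-oxygen double bond becomes a single bond; the steps of its class, steps that start from two molecules, taken from a public data set and computed anew, all share this pattern of bonds between the same elements. For the class it counts which bonds change and which of them share an atom, nothing else in the molecules; no member has more than 10 non-hydrogen atoms. The peroxide oxygen O5 carries a hydroxyl group through an oxygen-oxygen single bond. The bond O5-C1 forms between the peroxide oxygen and the amide carbon, and the bond C7-O4 forms between the amide oxygen and the acyl carbon. C7-O5 breaks, and C1-O4 drops to a single bond. The reacting atoms C1, O4, C7 and O5 make up a ring of four atoms at the saddle point. The product is one molecule, in which C1 bears four single bonds: to its methyl group, to its amino group, to O4, which now carries the acetyl group, and to O5, which belongs to a hydroperoxy group. C1 is drawn as a stereocentre. Counted from the separated molecules: electronic energies, gas phase, geometries from B3LYP-D3(BJ)/def2-SVP throughout. This step's barrier reads 36.3 kcal/mol at B3LYP/def2-SVP and 30.5 kcal/mol at B3LYP-D3(BJ)/def2-SVP, a move by -5.8 kcal/mol. Eight of ten of the 102 steps of its class computed alike show a move between -6.0 kcal/mol and -3.7 kcal/mol, with a median of -4.5 kcal/mol: this step lies inside that span. Take the barrier at B3LYP/def2-SVP of a next step computed alike and add the median of its class; the barrier at B3LYP-D3(BJ)/def2-SVP should lie within 1.5 kcal/mol of that: in the class itself that held for eight of ten or more of the steps. Left as it stands, this step's 36.3 kcal/mol at B3LYP/def2-SVP lies 5.8 kcal/mol from its barrier at B3LYP-D3(BJ)/def2-SVP; with the median added the sum reads 31.8 kcal/mol and misses by 1.3 kcal/mol: within the allowance. This step belongs to the 102 steps counted.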